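`c1ccc(O[C:8]([CH2:5][CH2:9][CH:4]=[CH2:2])=[CH2:6])cc1`

Before any number, it pays to ask what the drawing alone commits us to. The atoms that take part make a ring of six: C2, C4, C9, C5, C8 and C6. Five of the links in that ring exist in the reactant `c1ccc(O[C:8]([CH2:5][CH2:9][CH:4]=[CH2:2])=[CH2:6])cc1`. The sixth link, between C2 and C6, is absent there. C8 carries the phenoxy oxygen; the phenyl ring itself takes no part.

What must happen to reach `c1ccc(O[C:8](=[CH2:5])[CH2:6][CH2:2][CH:4]=[CH2:9])cc1`? C2-C6 forms. C9-C5 breaks. C4-C9 rises to a double bond, and so does C5-C8. C2-C4 drops to a single bond, and C8-C6 drops to a single bond as well. One bond forms, one breaks, and four change their order. Written without labels, reactant and product are the same molecule, `C=CCCC(=C)Oc1ccccc1`: only the labels tell which carbon has gone where. At the transition state the six reacting atoms take the boat shape.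

That much is bookkeeping. What remains open? How high is the barrier? Where on the path does the transition state lie? How do the two sigma bonds, the one being made and the one being lost, stand relative to each other on the way? And does the path pass through one stage or through several?

To ask any of this, two conventions have to be fixed. On bonds: by bond order is meant the Wiberg bond order in the IAO basis. On energies: what follows is electronic energy at B3LYP-D3(BJ)/def2-SVP in the gas phase wherever nothing else is named, with each barrier counted from the minimum at the reactant end of the path.

Start at the reactant end of the stretch, and look at the distance between the two methylene ends C2 and C6 and at the central single bond of the chain. 1% into the stretch of the path in which the bonds change, the electronic energy at B3LYP-D3(BJ)/def2-SVP in the gas phase stands at 16.2 kcal/mol above the minimum at the reactant end of the path; C2-C6 is 2.65 Å long (bond order 0.04), C9-C5 is 1.62 Å long (0.93).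

The next thing to know is where each of the two bonds passes the midpoint of its own change. In the calculation, C9-C5 reaches half of its change at 48% of the stretch of the path in which the bonds change. For the other bond, C2-C6 reaches half of its change at 53% of that stretch.

Where is the top? Here the transition state lies at 50% of that stretch, and judged by how far the bond changes have come, the transition state is central. What do the two bonds look like at that very place? 50% into the stretch of the path in which the bonds change, the electronic energy at B3LYP-D3(BJ)/def2-SVP in the gas phase stands at 38.1 kcal/mol above the minimum at the reactant end of the path; C2-C6 is 2.14 Å long (bond order 0.45), C9-C5 is 2.13 Å long (0.45).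

Is there any second event hidden in the profile? As computed, the path has a single stage.

How high, then, is the climb? The path's own level yields a barrier of 38.1 kcal/mol in electronic energy above the minimum at the reactant end of the path at B3LYP-D3(BJ)/def2-SVP in the gas phase. A sceptic asks at once what a second functional makes of the same geometries; it returns a barrier of 44.0 kcal/mol in electronic energy above the minimum at the reactant end of the path at ωB97M-V/def2-TZVP//B3LYP-D3(BJ)/def2-SVP in the gas phase.

One look is left, at the product end, with the same two distances in view and their roles exchanged. 95% into the stretch of the path in which the bonds change, the electronic energy at B3LYP-D3(BJ)/def2-SVP in the gas phase stands at 17.7 kcal/mol above the minimum at the reactant end of the path; C2-C6 is 1.64 Å long (bond order 0.91), C9-C5 is 2.57 Å long (0.05).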